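In `COc1ccc([C@@H:5]2[N:9]=[C:8](OC)[CH2:3]2)cc1>>COc1ccc(/[CH:5]=[N:9]/[C:8](OC)=[CH2:3])cc1`, C5 bears a para-methoxyphenyl group and one hydrogen, C8 bears a methoxy group through its oxygen, C3 is a methylene with two hydrogens, and N9 bears nothing beyond its two ring neighbours. The step drawn here, read from left to right, is a four-electron ring opening of a 1-azetine. The reactant `CO[C:8]1=[N:9][C@@H:5](c2ccc(OC)cc2)[CH2:3]1` holds a four-membered ring of three carbons and one nitrogen. Around that ring, C5 is joined to N9 by a single bond, N9 to C8 by a double bond, C8 to C3 by a single bond, and C3 back to C5 by a single bond. C5 is the one stereocentre of the molecule, and its configuration is drawn. The methoxy group on the benzene ring stands para to C5. That methoxy group, the benzene ring and the methoxy group on C8 all stay as drawn. Four bonds change. C3-C5 breaks, and the ring opens there. C3-C8 rises to a double bond. C8-N9 drops to a single bond. N9-C5 rises to a double bond. The product `[CH2:3]=[C:8](/[N:9]=[CH:5]/c1ccc(OC)cc1)OC` has lost the four-membered ring and has a terminal methylene at C3, which keeps its two hydrogens. C8 still bears its methoxy group and now stands between that methylene and N9. C5 is now an imine carbon with its aryl group and one hydrogen, and it is a stereocentre no longer. The new double bond between N9 and C5 is drawn with the aryl group and C8 on opposite sides. In this class one molecule passes through the saddle point; level, geometries and harmonic frequencies: B3LYP-D3(BJ)/def2-SVP, gas phase; both barriers count from the reactant at its lowest located minimum. Added here is the change in zero-point energy, the energy that a molecule's vibrations keep even at absolute zero. In electronic energy 27.2 kcal/mol, with zero-point energy 25.5 kcal/mol: this reaction's correction comes to -1.7 kcal/mol. 329 reactions of the class are counted: their median correction is -1.8 kcal/mol, and four of five run from -2.1 kcal/mol to -1.5 kcal/mol. A margin of 0.3 kcal/mol around the electronic barrier less 1.8 kcal/mol took in at least four in five of these reactions: keep it for a further reaction. For this reaction the median correction gives 25.4 kcal/mol, the computed barrier 25.5 kcal/mol: a gap of 0.1 kcal/mol, inside the margin.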